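One bond has to be made in `C[Si](C)(C)C[C:6](=[CH2:4])[CH-:1][N+:9]#[C:8]C>>C[Si](C)(C)C[C:6]1=[CH:1][N:9]=[C:8](C)[CH2:4]1`: C8-C4. None has to be broken. C4 and C8 are the two ends of the open chain C4, C6, C1, N9, C8, so joining them closes a ring. C4 is the terminal carbon of the C6-C4 double bond and carries two hydrogens. C8 carries a methyl group and stands triply bonded to N9. C6 bears the trimethylsilylmethyl group, which stays outside the new ring, and C1 bears one hydrogen and the formal negative charge, with the formal positive charge on N9. The silicon atom carries three methyl groups and is linked to C6 through a methylene group. The remaining drawn bonds rearrange in the same step. C6-C4 drops to a single bond, C1-C6 rises to a double bond, and C8-N9 goes from triple to double; C1-N9 is drawn single on both sides. No hydrogen moves, and the product carries no formal charges. Four carbons and one nitrogen make up the five-membered ring of the product. C4 ends up as a ring methylene between C6 and C8, and N9 is joined to C1 and C8.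

As drawn, from left to right, this step is a 1,5-electrocyclisation of a C-vinyl nitrile ylide. Along the path the bonds change in one stage. In what follows, energies are given in electronic energy at B3LYP-D3(BJ)/def2-SVP in the gas phase, unless something else is named, and a barrier is counted from the minimum at the reactant end of the path; by bond order is meant the Wiberg bond order in the IAO basis.

The atoms to look at along the path are C8 and C4. 1% into the stretch of the path in which the bonds change, the electronic energy at B3LYP-D3(BJ)/def2-SVP in the gas phase stands at 8.3 kcal/mol above the minimum at the reactant end of the path; C8-C4 is 2.77 Å long (bond order 0.13). How high is the barrier? The calculation gives a barrier in electronic energy above the minimum at the reactant end of the path at B3LYP-D3(BJ)/def2-SVP in the gas phase that comes to 11.7 kcal/mol, and beside it stands a barrier in electronic energy above the minimum at the reactant end of the path at ωB97M-V/def2-TZVP//B3LYP-D3(BJ)/def2-SVP in the gas phase that comes to 9.1 kcal/mol. Where does the transition state lie? The transition state comes at 30% of the stretch of the path in which the bonds change. How far has the bond change come there? Judged by how far the bond change has come at the transition state, 24% (under 40% early, over 60% late), the transition state is early; the per cent of the stretch says where it lies on the way, which is another measure. At what point of the stretch is the new bond half changed? C8-C4 is half changed at 51% of the stretch of the path in which the bonds change. The next place to look at is again the gap between C8 and C4. 76% into the stretch of the path in which the bonds change, the electronic energy at B3LYP-D3(BJ)/def2-SVP in the gas phase stands at 9.1 kcal/mol below the minimum at the reactant end of the path; C8-C4 is 1.91 Å long (bond order 0.81). At 76% of that stretch the path is not yet at its end: the energy there lies 33.0 kcal/mol above the minimum at the product end of the path. Over the whole step the calculation finds a reaction energy of -42.1 kcal/mol in electronic energy between the minima at the two ends of the path at B3LYP-D3(BJ)/def2-SVP in the gas phase. This step's reaction energy is better taken from ωB97M-V/def2-TZVP, which on the same geometries gives -50.5 kcal/mol.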